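The bonds to be made and broken are read off `C1CC([C:3](C2CCC2)=[O+:6][O-:1])C1.[NH3:7]>>C1CC([C:3](C2CCC2)([O:6][OH:1])[NH2:7])C1`: C3-N7 forms, O1-H7 forms and N7-H7 breaks.

The step drawn here, read from left to right, is an addition of an N-H bond across a carbonyl oxide.

What stands on the left side? The first molecule, `[O-:1][O+:6]=[C:3](C1CCC1)C1CCC1`, is the carbonyl oxide, with its reacting carbon C3 doubly bonded to O6. Formal charges mark the oxygen pair: positive on O6, negative on the terminal O1. Two cyclobutyl rings are the substituents on C3, and that carbon bears no hydrogen. The second molecule, `[NH3:7]`, is ammonia, uncharged, with N7 as its nitrogen and H7 as the one of its three hydrogens that changes its partner.

What stands on the right side? A single uncharged molecule, `[NH2:7][C:3]([O:6][OH:1])(C1CCC1)C1CCC1`, an amino hydroperoxide in which C3 bears both new groups.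

What else does the drawing change at C3? C3-O6 drops to a single bond, and C3 passes from three bonded neighbours to four.

Where do the atoms of the broken bond end up? N7 stands on C3 as an amino group and keeps two hydrogens. The former H7 now stands on O1, at the end of the chain, and O6 and O1 make up the hydroperoxy group at C3. Neither oxygen carries a formal charge on this side.

Each reaction energy is the difference between the separate, relaxed molecules of the two sides: what the product side has, less what the reactant side has; the geometries, the harmonic frequencies and the energies all come from one level, B3LYP-D3(BJ)/def2-SVP in the gas phase; the class is one in which two molecules become one; for the free energies every species is an ideal gas at 1 atm and 298.15 K; the entropy term is minus the temperature times the change of entropy, product side less reactant side, a plus sign for entropy lost. The correction of this step is +15.1 kcal/mol: its reaction energy is -42.6 kcal/mol in electronic energy and -27.5 kcal/mol in free energy. The entropy term alone comes to +12.1 kcal/mol: the product is one molecule where two moved and turned freely, and that motion is now vibration; zero-point energy and thermal enthalpy account for the other +3.0 kcal/mol of the correction. For the 30,148 computed steps of whatever class in which two molecules become one, the largest with 28 non-hydrogen atoms, the corrections have their median at +18.1 kcal/mol; +16.0 kcal/mol to +19.8 kcal/mol holds four in five; where no class is known, the rule by the count of molecules serves: add 18.1 kcal/mol to the electronic reaction energy and keep a margin of 2.1 kcal/mol. That margin comes from the classes counted, most of them cycloadditions, and does not hold for every class: many steps that join two molecules add only about 15 kcal/mol. In this one class 41 steps are counted: median correction +15.8 kcal/mol, four fifths of them between +13.9 kcal/mol and +17.2 kcal/mol; this step's own correction lies inside that range. To estimate the reaction energy in free energy of a further step of this class, add 15.8 kcal/mol to its electronic reaction energy and allow a margin of 1.9 kcal/mol, and at least four in five of the counted corrections lie that near the median; neither margin says how accurate a reaction energy is at this level: each measures the spread of the correction. For this step the estimate by the count of molecules is -24.5 kcal/mol, the computed value -27.5 kcal/mol: 3.0 kcal/mol away, outside the count's margin of 2.1 kcal/mol. The class's rule yields -42.6 kcal/mol plus 15.8 kcal/mol, that is -26.8 kcal/mol, and leaves 0.7 kcal/mol to the computed -27.5 kcal/mol: inside the class's margin of 1.9 kcal/mol; of the two the class's rule lands nearer.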